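`COC(=O)C[N+:1](=[CH2:4])[O-:9].CO/[CH:2]=[CH:7]/C#N`

Take nothing on trust, and start by counting. The bonds change in a ring of five atoms: N1, C4, C7, C2 and O9, joined in that sequence once the ring has closed, with O9 bonded back to N1. Three of these atoms, N1, C4 and O9, belong to `COC(=O)C[N+:1](=[CH2:4])[O-:9]`, and the other two, C2 and C7, belong to `CO/[CH:2]=[CH:7]/C#N`. The whole step as drawn is `COC(=O)C[N+:1](=[CH2:4])[O-:9].CO/[CH:2]=[CH:7]/C#N>>COC(=O)C[N:1]1[CH2:4][C@H:7](C#N)[C@@H:2](OC)[O:9]1`. The step drawn here, read from left to right, is a 1,3-dipolar cycloaddition of a nitrone to an alkene.

Now read the drawing atom by atom. On the left, N1 carries the formal positive charge and O9 the formal negative charge, and C4 is the methylene end, double-bonded to N1. N1 also bears a chain that ends in the methyl ester group. On the other partner, C2 carries the methoxy group, C7 carries the cyano group, and C2 and C7 share a double bond. Two bonds form, C4-C7 and O9-C2. C4-N1 drops to a single bond, and C7-C2 drops to a single bond. The product `COC(=O)C[N:1]1[CH2:4][C@H:7](C#N)[C@@H:2](OC)[O:9]1` is neutral, with the ester chain still on N1, the cyano group on C7 and the methoxy group on C2. The path examined here is the endo one, with the cyano group as the reference group.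

Numbers need defined terms. Energies are given in electronic energy at B3LYP-D3(BJ)/def2-SVP in the gas phase and a barrier is counted from the complex of the two partners, unless something else is named. By bond order is meant the Wiberg bond order in the IAO basis, by charge the IAO charge.

How far apart do C4 and C7 stand, and O9 and C2, near the start of the stretch? The point at 1% of the stretch of the path in which the bonds change has an electronic energy at B3LYP-D3(BJ)/def2-SVP in the gas phase of 3.2 kcal/mol above the complex of the two partners, with 2.82 Å for C4-C7 (bond order 0.04), 2.50 Å for O9-C2 (0.07).

Where does the transition state lie? The transition state is reached at 52% of the stretch of the path in which the bonds change. How high is it? The climb comes out as a barrier of 13.7 kcal/mol at B3LYP-D3(BJ)/def2-SVP in the gas phase, in electronic energy, above the complex of the two partners. Beside it stands a barrier of 16.1 kcal/mol at ωB97M-V/def2-TZVP//B3LYP-D3(BJ)/def2-SVP in the gas phase, in electronic energy, above the complex of the two partners. The path runs in one stage.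

How far have the bond changes come at the top? Judged by how far the bond changes have come, the transition state is early. And what do C4-C7 and O9-C2 measure there, in length and in bond order? The point at 52% of the stretch of the path in which the bonds change has an electronic energy at B3LYP-D3(BJ)/def2-SVP in the gas phase of 13.7 kcal/mol above the complex of the two partners, with 2.17 Å for C4-C7 (bond order 0.38), 2.04 Å for O9-C2 (0.36).

What do C4-C7 and O9-C2 measure beyond the top? The point at 74% of that stretch has an energy of 6.3 kcal/mol, with 1.88 Å for C4-C7 (bond order 0.71), 1.83 Å for O9-C2 (0.61).

At 74% of that stretch the path is not yet at its end: the energy there lies 23.7 kcal/mol above the minimum at the product end of the path. The calculation finds a reaction energy of -17.4 kcal/mol at B3LYP-D3(BJ)/def2-SVP in the gas phase, in electronic energy, between the minima at the two ends of the path.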